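Look at the bonds you have to make and break in `CC[C:1](=O)[O:4]/[CH:3]=[N:5]/c1cccc([N+](=O)[O-])c1>>CC[C:1](=O)[N:5](c1cccc([N+](=O)[O-])c1)[CH:3]=[O:4]`: N5-C1 forms and O4-C1 breaks. The step drawn here, read from left to right, is a Mumm rearrangement.

What can you read off the structures? On the left, C1 carries the ethyl group and its carbonyl oxygen, and O4 links C1 to C3. C3 bears one hydrogen and a double bond to N5, and N5 carries the aromatic ring with the nitro group. On the right, N5 is bonded to three carbons: C1, C3 and a carbon of that ring. So C1 has moved from O4 to N5. In the same step, C3-O4 rises to a double bond and C3-N5 drops to a single bond. The ethyl group and the nitro group stay as drawn.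

Now, what does the calculation have to tell you? How high is the saddle point between these two structures? Where does the product lie relative to the reactant? And how far do those numbers differ from one level to another?

The saddle point and the minima on both sides were optimised at B3LYP-D3(BJ)/def2-SVP. Every other level here is a single point on that set of structures. What follows is electronic energy at B3LYP-D3(BJ)/def2-SVP in the gas phase, with each barrier counted from the reactant at its lowest located minimum, wherever nothing else is named.

So how high is the saddle point? Passing it costs a 21.8 kcal/mol barrier at B3LYP-D3(BJ)/def2-SVP in the gas phase, in electronic energy, above the reactant at its lowest located minimum. For the step as a whole, the calculation has a -11.3 kcal/mol reaction energy at B3LYP-D3(BJ)/def2-SVP in the gas phase, in electronic energy, between the reactant and the product, each at its lowest located minimum.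

Take the basis set next: what do you get with the same functional and another basis? The barrier comes out as a 21.3 kcal/mol barrier at B3LYP-D3(BJ)/def2-TZVP//B3LYP-D3(BJ)/def2-SVP in the gas phase, in electronic energy, above the reactant at its lowest located minimum. The step as a whole now has a -9.2 kcal/mol reaction energy at B3LYP-D3(BJ)/def2-TZVP//B3LYP-D3(BJ)/def2-SVP in the gas phase, in electronic energy, between the reactant and the product, each at its lowest located minimum. In electronic energy in the gas phase, the change from B3LYP-D3(BJ)/def2-SVP to B3LYP-D3(BJ)/def2-TZVP//B3LYP-D3(BJ)/def2-SVP moves the barrier, counted from the reactant at its lowest located minimum, by 0.5 kcal/mol: the two values count as about the same.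

Now turn to a different functional, with the basis set of the last level. What do you get there? This single point gives a 27.2 kcal/mol barrier at M06-2X/def2-TZVP//B3LYP-D3(BJ)/def2-SVP in the gas phase, in electronic energy, above the reactant at its lowest located minimum. For the whole step, you read a -8.1 kcal/mol reaction energy at M06-2X/def2-TZVP//B3LYP-D3(BJ)/def2-SVP in the gas phase, in electronic energy, between the reactant and the product, each at its lowest located minimum. In electronic energy in the gas phase, the change from B3LYP-D3(BJ)/def2-SVP to M06-2X/def2-TZVP//B3LYP-D3(BJ)/def2-SVP raises the barrier, counted from the reactant at its lowest located minimum, by 5.4 kcal/mol.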